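`C[N+:8](=[CH2:5])[CH2-:6].C[C:4](C)=[CH:2]C1CC1`

Trust nothing until it has been checked, and start with what has to be made: C5-C4 has to form and C6-C2 has to form, in `C[N+:8](=[CH2:5])[CH2-:6].C[C:4](C)=[CH:2]C1CC1>>C[N:8]1[CH2:5][C:4](C)(C)[C@@H:2](C2CC2)[CH2:6]1`. No bond is drawn as breaking outright. C5-N8 drops to a single bond, and C4-C2 drops to a single bond.

As drawn, from left to right, this step is a 1,3-dipolar cycloaddition of an azomethine ylide to an alkene.

Check the drawing atom by atom. In `C[N+:8](=[CH2:5])[CH2-:6]`, N8 carries a methyl group and the formal positive charge, and it is bonded to both C5 and C6. C5 is a methylene end, joined to N8 by the double bond. C6 is a methylene end with the formal negative charge. In `C[C:4](C)=[CH:2]C1CC1`, C4 carries two methyl groups, C2 carries one hydrogen and the cyclopropyl group, and the double bond joins the two. C5 has to reach the carbon with the two methyl groups, and C6 has to reach the carbon with the cyclopropyl group.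

The product `CN1C[C@H](C2CC2)C(C)(C)C1` holds a five-membered ring. Read around it in `C[N:8]1[CH2:5][C:4](C)(C)[C@@H:2](C2CC2)[CH2:6]1`: N8, C5, C4, C2, C6, and back to N8. C4 keeps both methyl groups, C2 keeps the cyclopropyl group and N8 keeps its methyl group. Both formal charges are gone.

Distances and energies lie beyond the drawing, and a sceptic wants the terms of the calculation stated. Here energies are given in electronic energy at B3LYP-D3(BJ)/def2-SVP in the gas phase and a barrier is counted from the complex of the two partners, unless something else is named. Likewise, bond orders are Wiberg bond orders in the IAO basis.

How wide are the gaps at C5-C4 and C6-C2, and what energy has been paid, at a point on the way up? At 26% of the stretch of the path in which the bonds change, the electronic energy at B3LYP-D3(BJ)/def2-SVP in the gas phase is 4.9 kcal/mol above the complex of the two partners, with C5-C4 at 2.56 Å (bond order 0.17), C6-C2 at 2.61 Å (0.16).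

Where does the transition state lie? The transition state comes at 35% of the stretch of the path in which the bonds change.

How high does it stand? The calculation gives a barrier of 5.5 kcal/mol above the complex of the two partners, in electronic energy at B3LYP-D3(BJ)/def2-SVP in the gas phase. Beside it stands a barrier of 7.6 kcal/mol above the complex of the two partners, in electronic energy at ωB97M-V/def2-TZVP//B3LYP-D3(BJ)/def2-SVP in the gas phase.

Is that transition state early or late, judged by the bonds themselves? Judged by how far the bond changes have come at the transition state, 25% on average (under 40% early, over 60% late), the transition state is early; the per cent of the stretch says where it lies on the way, which is another measure. The path has a single stage.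

What lengths and bond orders do C5-C4 and C6-C2 reach on the other side of the transition state? At 97% of the stretch of the path in which the bonds change, the electronic energy at B3LYP-D3(BJ)/def2-SVP in the gas phase is 41.5 kcal/mol below the complex of the two partners, with C5-C4 at 1.69 Å (bond order 0.91), C6-C2 at 1.77 Å (0.90).

At 97% of that stretch the path is not yet at its end: the energy there lies 15.3 kcal/mol above the minimum at the product end of the path. The step has a reaction energy that comes to -56.8 kcal/mol between the minima at the two ends of the path, in electronic energy at B3LYP-D3(BJ)/def2-SVP in the gas phase.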